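Groups at the reacting atoms first, straight from the drawing: `C[C:9](=[CH2:3])[CH2:4][S@:2](C)=[N:8]C(=O)c1ccco1>>C[C:9]([CH2:3][N:8](C(=O)c1ccco1)[S:2]C)=[CH2:4]`. As drawn, from left to right, this step is a [2,3] rearrangement of an allyl sulfilimine to an N-allyl sulfenamide. On the reactant side, S2 is drawn with a defined configuration and carries three groups: a methyl group, the methylene carbon C4 by a single bond, and N8 by a double bond. N8 bears an acyl group, a carbonyl attached to a furan ring at the carbon next to the ring oxygen. C4 sits on C9, which carries a methyl group and is double-bonded to the terminal methylene carbon C3. Across the step, C4-S2 breaks and C3-N8 forms. C3-C9 drops to a single bond, and C9-C4 rises to a double bond. New in the sulfenamide: N8 now bears C3, its acyl group and S2, all by single bonds; S2 now bears N8 and a methyl group; and C4 is the terminal methylene carbon of the new double bond. Electronic energies in the gas phase, barriers from the reactant at its lowest located minimum; both levels on geometries from B3LYP-D3(BJ)/def2-SVP. This step's barrier is 15.4 kcal/mol at B3LYP/def2-SVP and 12.9 kcal/mol at B3LYP-D3(BJ)/def2-SVP: it moves by -2.5 kcal/mol. In its class 70 steps are computed alike, median move -2.0 kcal/mol; eight of ten are found in the span from -3.3 kcal/mol to -0.8 kcal/mol: this step lies inside that span. Take the barrier at B3LYP/def2-SVP of a next step computed alike and add the median of its class; the barrier at B3LYP-D3(BJ)/def2-SVP should lie within 1.3 kcal/mol of that: no fewer than eight of ten counted steps lay within the allowance. For this step the sum of 15.4 kcal/mol and the median is 13.4 kcal/mol; the barrier at B3LYP-D3(BJ)/def2-SVP is 12.9 kcal/mol, 0.5 kcal/mol away, within the allowance; without the median the distance is 2.5 kcal/mol. This step is itself among the 70 steps counted. This step's barrier is better taken from ωB97M-V/def2-TZVP, which on the same geometries gives 24.1 kcal/mol.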